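The trimethylsiloxy member is `CO[C@@H:6]1[C:9](=O)[CH:7]=[C:8]1O[Si](C)(C)C>>CO/[CH:6]=[C:8](/O[Si](C)(C)C)[CH:7]=[C:9]=O`, and the 3-cyanophenyl member is `CO[C@H:6]1[C:9](=O)[CH:7]=[C:8]1c1cccc(C#N)c1>>CO/[CH:6]=[C:8](/c1cccc(C#N)c1)[CH:7]=[C:9]=O`.

One class holds both reactions shown: taken from left to right as drawn, either one is an electrocyclic ring opening of a cyclobutenone to a vinylketene.

The same four-membered ring stands on the left-hand side of both reactions: C6, C9, C7 and C8, with a ring ketone at C9, a double bond between C7 and C8, and a methoxy group and a hydrogen on C6. On the right-hand side of both there is no ring, just an open chain of those four carbons in the order C6, C8, C7, C9, with the ketene at the C9 end and the methoxy group at the C6 end. The bookkeeping is the same for the two members. C9-C6 breaks, which opens the ring. C8-C6 rises to a double bond, so C6 is an alkene carbon on the right and no longer a stereocentre. C9-C7 rises to a double bond, so C9 carries two double bonds, one to C7 and one to its oxygen. C7-C8 drops to a single bond.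

The one group that differs sits on C8 on both sides, and C8 is itself an atom whose bonds change. In the trimethylsiloxy member that group is bonded to C8 through its oxygen. In the 3-cyanophenyl member it is bonded to C8 through a ring carbon, and the cyano group stands meta to that carbon, so the cyano group is neither on nor next to an atom whose bonds change.

For both members the reaction energy is taken between the reactant and the product, each at its lowest located minimum, right-hand side less left-hand side; gas phase and electronic energy are common to the four reaction energies; reactants and products keep the structures optimised at B3LYP-D3(BJ)/def2-SVP, at whichever level their energy is computed; lower means more negative or less positive, and a lower member is named only where the two differ by more than 1.0 kcal/mol.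

Taken at M06-2X/def2-TZVP, the reaction energy is 2.8 kcal/mol in the trimethylsiloxy member's case and -5.0 kcal/mol in the 3-cyanophenyl member's, so that the 3-cyanophenyl member lies 7.8 kcal/mol lower.

At ωB97M-V/def2-TZVP, 5.5 kcal/mol is computed as the reaction energy of the trimethylsiloxy member, -2.7 kcal/mol as that of the 3-cyanophenyl member: a difference of 8.2 kcal/mol, and the 3-cyanophenyl member lies lower.

The difference, the 3-cyanophenyl member's reaction energy less the trimethylsiloxy member's, is itself a reaction energy: that of a formal exchange, the 3-cyanophenyl member's reaction run forwards and the trimethylsiloxy member's run backwards.

The step from M06-2X/def2-TZVP to ωB97M-V/def2-TZVP changes the reaction energy of the trimethylsiloxy member by +2.7 kcal/mol and that of the 3-cyanophenyl member by +2.3 kcal/mol; the difference was -7.8 kcal/mol and becomes -8.2 kcal/mol: a change of 0.4 kcal/mol.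

For this class the count runs over 350 pairs, which draw on 307 reactions: by size, reaction energies shift by 2.4 kcal/mol in the median and differences change by 0.3 kcal/mol; eight in ten differences change by no more than 0.6 kcal/mol; a lower member can be named at M06-2X/def2-TZVP in 247 pairs: at ωB97M-V/def2-TZVP the same member is lower in 229, the other in none, and the call is too close in 18; this pair was itself counted.

If the pair is a new one of this class, take the difference at ωB97M-V/def2-TZVP to be its value at M06-2X/def2-TZVP: within 0.6 kcal/mol of that value eight times out of ten; of the 247 ranked pairs the ranking survives in 229; one reaction energy alone shifts by 2.4 kcal/mol in the median, at least double the 0.3 kcal/mol of a difference; what is measured is the change of level, not the error of either level.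

For this pair the rule is off by 0.4 kcal/mol, a miss within the 0.6 kcal/mol that covers eight pairs in ten; the 3-cyanophenyl member stays the lower member, at M06-2X/def2-TZVP and at ωB97M-V/def2-TZVP.

How often such an estimate holds was counted on some computed cases of the class; for further cases it may hold less often.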